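`O=c1o[cH:6][cH:5][cH:7][cH:3]1.O=C[C:1](Br)=[CH2:4]>>O=C[C@@:1]1(Br)[C@@H:6]2OC(=O)[C@@H:3]([CH:7]=[CH:5]2)[CH2:4]1` and `O=c1o[cH:6][cH:5][cH:7][cH:3]1.CC[C:1](C=O)=[CH2:4]>>CC[C@:1]1(C=O)[C@@H:6]2OC(=O)[C@@H:3]([CH:7]=[CH:5]2)[CH2:4]1`.

The pair shown is made of two reactions of a single class: from left to right as drawn, a Diels-Alder reaction of a 2-pyrone with an alkene each time.

The single change between the two structures is the group on C1: a bromine atom in the bromo member, an ethyl group in the ethyl member. On the left-hand side of each reaction stand two molecules. One is the pyrone, whose ring carries the carbon atoms C3, C7, C5 and C6 in that sequence, with C3 next to the carbonyl carbon and C6 next to the ring oxygen. The other is an alkene, in which C1 is doubly bonded to the methylene carbon C4 and also bears a formyl group. On the right-hand side stands one bicyclic molecule. In both members, C3-C4 forms and C6-C1 forms. C3-C7 drops to a single bond, C5-C6 drops to a single bond and C4-C1 drops to a single bond, while C7-C5 rises to a double bond. C1 is itself one of the atoms whose bonds change. The bromine atom of the bromo member and the ethyl group of the ethyl member stand directly on this atom on both sides: on the left-hand side on an alkene carbon, on the right-hand side on a saturated ring carbon bonded to C4 and C6.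

A difference of 1.0 kcal/mol or less is too close to call; above that, the lower reaction energy is the more negative or less positive one; what is compared throughout is the electronic reaction energy in the gas phase; right-hand side less left-hand side, taken between the separate, relaxed molecules of the two sides: that is either member's reaction energy; at neither level is a structure relaxed again: reactants and products stand as optimised at B3LYP-D3(BJ)/def2-SVP. The bromo member's reaction energy at B3LYP-D3(BJ)/def2-SVP amounts to -24.1 kcal/mol, the ethyl member's to -20.6 kcal/mol: a difference of 3.5 kcal/mol, and the bromo member lies lower. For the reaction energy at ωB97M-V/def2-TZVP the calculation returns -28.7 kcal/mol for the bromo member and -26.5 kcal/mol for the ethyl member, so that the bromo member lies 2.2 kcal/mol lower. The ethyl member's reaction energy less the bromo member's equals the energy of an exchange on paper, in which the ethyl member's reaction runs forwards and the bromo member's backwards. On going from B3LYP-D3(BJ)/def2-SVP to ωB97M-V/def2-TZVP the reaction energy of the bromo member shifts by -4.6 kcal/mol, the one of the ethyl member by -5.9 kcal/mol; the difference between the two changes by 1.3 kcal/mol, from +3.5 kcal/mol to +2.2 kcal/mol. Within the class (178 counted pairs from 125 reactions), one reaction energy shifts by 5.2 kcal/mol and a pair's difference by 0.6 kcal/mol (median sizes); in eight pairs out of ten the difference changes by 1.3 kcal/mol at most; 124 pairs can be ranked at B3LYP-D3(BJ)/def2-SVP, and at ωB97M-V/def2-TZVP the ranking is unchanged in 101, reversed in none and lost, as too close, in 23; this pair was itself counted. Given a further pair from this class, estimate the difference at ωB97M-V/def2-TZVP by the one at B3LYP-D3(BJ)/def2-SVP; eight times out of ten the two lie within 1.3 kcal/mol; the ranking is kept in 101 of 124 ranked pairs; one reaction energy alone shifts by 5.2 kcal/mol in the median, at least double the 0.6 kcal/mol of a difference; agreement between the two settings is counted; the accuracy of either level is a separate matter. Carried over unchanged, this pair's difference would be off by 1.3 kcal/mol, within the 1.3 kcal/mol allowed; the ranking is the same both times: the bromo member lies lower at B3LYP-D3(BJ)/def2-SVP and at ωB97M-V/def2-TZVP.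

How often such an estimate holds was counted on some computed cases of the class; for further cases it may hold less often.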